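`[n:7]1[c:6]([NH:3][C:5](=[O:4])[CH2:1]Cn2cnnn2)nc([nH]1)-c1ccc(c(c1)Cl)F`

A benzene ring bearing fluorine and chlorine is joined directly to a carbon of a triazole ring. The other ring carbon, C6, carries amide nitrogen N3, and carbonyl carbon C5 continues through methylene C1 and a further methylene to a nitrogen of a tetrazole ring. The structure reads `[n:7]1[c:6]([NH:3][C:5](=[O:4])[CH2:1]Cn2cnnn2)nc([nH]1)-c1ccc(c(c1)Cl)F`. The moving part is C5-N3, between the carbonyl carbon and the amide nitrogen. The motion is a rotation about the bond from carbon to nitrogen of an N-aryl amide. N3 also holds H3 and C6, while C5 also holds O4 and C1. The neural network potential OrbMol v2 provided both energies and geometries.

A blind forecast came first, made from the drawing, the kind of step and a note on the starting form, with no number. The forecaster placed H3 on the side of O4 at the start, with C6 opposite the oxygen beside C1, the cis-type amide that is usually less favoured, and took the end as the usual trans-type amide. That preference seemed weakened here, since C6 was flanked by two ring nitrogens with lone pairs: in the end form O4 faced one of them and was repelled, without the helpful hydrogen contact a benzene ring offered, while in the start form the methylene hydrogens faced a ring nitrogen in a mildly attractive contact. The end form still avoided crowding, and its free H3 could reach a tetrazole nitrogen through the flexible chain, which counted in the gas phase, so the end was placed only modestly below the start. The barrier was judged to lie below that of a simple alkyl amide, because the electron-poor triazole competed for the lone pair on N3 and weakened its donation into the carbonyl. At the saddle that lone pair left the carbonyl and could still conjugate with the ring, and starting from the higher form trimmed the climb further. The axis was expected to lose its partial double bond character and stretch.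

OrbMol v2 imitates ωB97M-V/def2-TZVPD. H3 and C6 trade places: H3 is on the side of O4 in the form it leaves, C6 in the form it reaches. Values are gas-phase electronic energy, counted from the starting minimum. The computation gives a climb of 14.6 kcal/mol to the saddle point. One starting conformer stands behind the barrier. The guess for the barrier, 14.0 kcal/mol, ended up 0.6 kcal/mol too low. Just one of the two paths over the top was computed. Counted from the start, the final form is 3.4 kcal/mol higher. The same summit sets a barrier of 11.2 kcal/mol for the way back. For the end minus the start the forecast stood at -2.0 kcal/mol, 5.4 kcal/mol too low. C5-N3 is 1.37 Å in the form it leaves, 1.45 Å at the saddle and 1.37 Å in the form it reaches. The guess for the axis at the transition state, 1.43 Å, ended up 0.02 Å too short. The group joined through N3-C6 turns as well. At the transition state the twist about N3-C6 (zero when flat) comes to about 40°; it is about 10° in the form it leaves and about 40° in the form it reaches. At the transition state the dihedral angle O4-C5-N3-C6 comes to -59°; it is about 180° in the form it leaves and about 0° in the form it reaches. The torsion O4-C5-N3-H3 reads 69° at the saddle, against about 5° in the form it leaves and about 165° in the form it reaches. At the transition state both groups on N3 lean toward O4, one on each face of the carbonyl plane. The total of the bond angles around N3 is 360° in the form it leaves, about 340° at the transition state and 358° in the form it reaches. C5-C1 passes from 1.51 Å through 1.50 Å at the transition state to 1.52 Å.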